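`CC(=O)[CH:6]=[N+:3]=[N-:4].C[C:1](CO)=[CH2:8]`

The ring in which the bonds change has five atoms: C6, N3, N4, C1 and C8. Three of them come from the diazo partner, diazoacetone, `CC(=O)[CH:6]=[N+:3]=[N-:4]`, and two from the alkene, methallyl alcohol, `C[C:1](CO)=[CH2:8]`. In the diazo molecule, C6 carries one hydrogen and an acetyl group, and the carbonyl carbon of that group is bonded directly to C6. C6 is double-bonded to N3, which bears the formal positive charge, and the terminal nitrogen N4 bears the formal negative charge. In the alkene, C8 is a methylene end with two hydrogens, while C1 carries a methyl group and a hydroxymethyl group, so both substituents stand on the same alkene carbon. The reaction is `CC(=O)[CH:6]=[N+:3]=[N-:4].C[C:1](CO)=[CH2:8]>>CC(=O)[C@H:6]1[N:3]=[N:4][C@:1](C)(CO)[CH2:8]1`. The new bond C6-C8 forms between the diazo carbon and the methylene end, and the new bond N4-C1 forms between the terminal nitrogen and the substituted alkene carbon. In the same step, C6-N3 drops to a single bond and C8-C1 drops to a single bond. The two nitrogens are drawn with a double bond between them in reactant and product alike, and the product carries neither formal charge. The product, `CC(=O)[C@H:6]1[N:3]=[N:4][C@:1](C)(CO)[CH2:8]1`, is a pyrazoline, a five-membered ring with two adjacent nitrogens joined by a double bond. The acetyl group stays on C6, which keeps its hydrogen and lies between N3 and C8. The methyl and hydroxymethyl groups both stay on C1, which lies between N4 and C8. C8 is now the ring methylene, with its two hydrogens. The product is drawn with stereocentres at C6 and C1. 55 reactions that we have computed ourselves make up a card of this reaction's class: each, as drawn, a 1,3-dipolar cycloaddition of a diazo compound to an alkene, each with a path that joins its two ends; all of them are computed here along the path that bonds the substituted carbon of the alkene to the nitrogen end of the dipole, pair a diazo compound with a 1,1-disubstituted alkene, and vary in the group on the diazo carbon and in the second group on the carbon that bears a methyl group. The level is ωB97M-V/def2-TZVP//B3LYP-D3(BJ)/def2-SVP in the gas phase, the energies are electronic, and a barrier counts from the separated molecules. Eight of ten barriers of the card lie between 11.4 kcal/mol and 22.4 kcal/mol; the median is 16.9 kcal/mol. With each member left out in turn, the median of the others misses its barrier by 3.8 kcal/mol on the mean and comes within two kcal/mol for 31% of them. This reaction's own estimate, made without it, is 16.7 kcal/mol. The calculation gives a barrier of 19.2 kcal/mol. Among the card's barriers this one lies inside the span that holds eight of ten. The estimate came out 2.5 kcal/mol too low, a miss smaller than the card's mean error of 3.8 kcal/mol. At the saddle point, C6-C8: between 2.11 Å and 2.24 Å in eight of ten of the card's reactions, 2.19 Å by the card's estimate, 2.21 Å in the calculation; N4-C1: between 2.21 Å and 2.47 Å in eight of ten of the card's reactions, 2.33 Å by the card's estimate, 2.21 Å in the calculation. The saddle point is early, judged by how far the bond changes have come.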